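The question is how high the barrier of `CC(C)C[C:1]1([C:6](=O)[N:4]=[N+:9]=[N-:2])CC1>>CC(C)C[C:1]1([N:4]=[C:6]=O)CC1.[N:9]#[N:2]` stands, and what that figure means once the kind of energy and the zero of the count are named.

The molecule holds a three-membered carbon ring. One ring carbon, C1, bears an isobutyl chain and the carbonyl carbon C6. C6 carries the oxygen and the azide chain N4, N9, N2. On the product side C1 is bonded to N4 of an isocyanate, and N9 and N2 have left as dinitrogen. So C1-N4 forms, C1-C6 and N4-N9 break, C6-N4 rises to a double bond, and N9-N2 rises to a triple bond.

The step drawn here, read from left to right, is a Curtius rearrangement.

The forecaster reasoned that a fully substituted carbon such as C1 should migrate well. The forecaster reasoned that the cyclopropane ring should make C1-C6 easy to loosen (a mistake, since the ring in fact strengthens that bond) and should help C1 bond to N4. It expected a barrier a little beneath that of a simple secondary alkyl acyl azide. For the energy of the whole step, the forecaster expected an exothermic result. The forecaster reasoned that expelling dinitrogen should release much energy, and that the cumulated double bonds of the isocyanate should add to the gain.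

The convention for every figure comes first: the level is ωB97M-V/def2-TZVP//B3LYP-D3(BJ)/def2-SVP in the gas phase and the energies are given in electronic energy, unless something else is named; a barrier is counted from the reactant at its lowest located minimum. On that footing, the calculation places the saddle point at a 30.6 kcal/mol barrier in electronic energy above the reactant at its lowest located minimum at ωB97M-V/def2-TZVP//B3LYP-D3(BJ)/def2-SVP in the gas phase. As for this climb, the blind forecast of 26.0 kcal/mol for the barrier in electronic energy above the reactant at its lowest located minimum at ωB97M-V/def2-TZVP//B3LYP-D3(BJ)/def2-SVP in the gas phase was 4.6 kcal/mol too low.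

The bare electronic energy is only the first kind of energy to consider. Zero-point energy is the vibrational energy that a molecule retains even in its lowest vibrational state. With that term included, the step shows a 27.5 kcal/mol barrier in electronic energy with zero-point energy above the reactant at its lowest located minimum at ωB97M-V/def2-TZVP//B3LYP-D3(BJ)/def2-SVP in the gas phase. Enthalpy is the next kind, and it brings a 28.0 kcal/mol barrier in enthalpy above the reactant at its lowest located minimum at ωB97M-V/def2-TZVP//B3LYP-D3(BJ)/def2-SVP in the gas phase. Free energy then comes to a 26.8 kcal/mol barrier in free energy (harmonic, 1 atm) above the reactant at its lowest located minimum at ωB97M-V/def2-TZVP//B3LYP-D3(BJ)/def2-SVP in the gas phase. A separate treatment of the low modes yields a 26.9 kcal/mol barrier in free energy (low modes after Grimme, 1 atm) above the reactant at its lowest located minimum at ωB97M-V/def2-TZVP//B3LYP-D3(BJ)/def2-SVP in the gas phase. The standard state is the last term to vary. Here the harmonic treatment has a 26.8 kcal/mol barrier in free energy (harmonic, 1 M) above the reactant at its lowest located minimum at ωB97M-V/def2-TZVP//B3LYP-D3(BJ)/def2-SVP in the gas phase. The Grimme treatment has a 26.9 kcal/mol barrier in free energy (low modes after Grimme, 1 M) above the reactant at its lowest located minimum at ωB97M-V/def2-TZVP//B3LYP-D3(BJ)/def2-SVP in the gas phase.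

What remains is the zero of the count, and for this the bare electronic energy serves again. The alternative starting point supplies a 30.6 kcal/mol barrier in electronic energy above the minimum at the reactant end of the path at ωB97M-V/def2-TZVP//B3LYP-D3(BJ)/def2-SVP in the gas phase.

Where the step leads is the final question. The step has a reaction energy in electronic energy between the minima at the two ends of the path at ωB97M-V/def2-TZVP//B3LYP-D3(BJ)/def2-SVP in the gas phase that comes to -52.9 kcal/mol. The same path also has a reaction energy in electronic energy between the minima at the two ends of the path at B3LYP-D3(BJ)/def2-SVP in the gas phase that comes to -44.9 kcal/mol. The step also shows a reaction energy in electronic energy between the separate, relaxed molecules of the two sides at ωB97M-V/def2-TZVP//B3LYP-D3(BJ)/def2-SVP in the gas phase that comes to -51.2 kcal/mol. For this last quantity, the blind forecast of -45.0 kcal/mol for the reaction energy in electronic energy between the separate, relaxed molecules of the two sides at ωB97M-V/def2-TZVP//B3LYP-D3(BJ)/def2-SVP in the gas phase was 6.2 kcal/mol too high.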